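In the ring of `COC(=O)[c:9]1c(=O)o[cH:3][cH:2][cH:4]1`, C9 carries the methyl ester group and is bonded to the lactone carbonyl carbon, C3 is bonded to the ring oxygen, and C2 and C4 lie between them. In `CCS[CH:7]=[CH2:5]`, C7 carries the ethylthio group and C5 is the terminal methylene end. The reaction as drawn joins the two: `COC(=O)[c:9]1c(=O)o[cH:3][cH:2][cH:4]1.CCS[CH:7]=[CH2:5]>>CCS[C@@H:7]1[C@@H:3]2OC(=O)[C@@:9](C(=O)OC)([CH:4]=[CH:2]2)[CH2:5]1`. The step drawn here, read from left to right, is a Diels-Alder reaction of a 2-pyrone with an alkene. Two bonds form, C9-C5 and C3-C7. C5-C7, C9-C4 and C3-C2 drop to single bonds, and C4-C2 rises to a double bond. The ester group stays on C9, now a quaternary carbon, and the ethylthio group stays on C7.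

From these structures the forecaster reasoned that both bonds would close in one event with a single transition state. It argued that the conjugated system would deliver the second bond with no zwitterion settling in between. It thought, mistakenly, that the lactone carbonyl and the ester group would make C9 the most electron-poor end of the diene; these acceptors in fact make the far end, C3, the electrophilic one. On that mistaken premise, it took C3 to be comparatively electron-rich. It expected the sulfur lone pair to push electron density onto C5. The forecaster reasoned that the nucleophilic end C5 would pair with C9, which it had mistaken for the electrophilic end. The forecaster concluded that C9-C5 would change before C3-C7. The forecaster expected a transition state roughly midway between the two ends, with bond formation only partly complete. The forecaster reasoned that the ester group would activate the ring toward the electron-rich alkene; it expected this and the sulfur donor to keep the barrier down.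

For the path, unless something else is named, an energy here is an electronic energy at B3LYP-D3(BJ)/def2-SVP in the gas phase, and a barrier is counted from the complex of the two partners. In the calculation, bond orders are Wiberg bond orders in the IAO basis and charges are IAO charges. The pairs to watch are C9 with C5 and C3 with C7: at 24% of the stretch of the path in which the bonds change the electronic energy at B3LYP-D3(BJ)/def2-SVP in the gas phase is 19.2 kcal/mol above the complex of the two partners, with C9-C5 at 2.41 Å (bond order 0.14), C3-C7 at 2.44 Å (0.14).

Where does the transition state lie? The transition state lies at 49% of the stretch of the path in which the bonds change. The blind forecast that the transition state would be central holds: judged by how far the bond changes have come, the transition state is central.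

For the height of the saddle point, the calculation gives a barrier of 26.0 kcal/mol in electronic energy above the complex of the two partners at B3LYP-D3(BJ)/def2-SVP in the gas phase. Beside it stands a barrier of 28.5 kcal/mol in electronic energy above the complex of the two partners at ωB97M-V/def2-TZVP//B3LYP-D3(BJ)/def2-SVP in the gas phase. The blind forecast of 16.0 kcal/mol for the barrier in electronic energy above the complex of the two partners at B3LYP-D3(BJ)/def2-SVP in the gas phase was 10.0 kcal/mol too low.

Do C9-C5 and C3-C7 change together or one after the other? C3-C7 and C9-C5 are about equally far along at the transition state. C9-C5 reaches half of its change at 54% of the stretch of the path in which the bonds change, and C3-C7 reaches half of its change at 54% of that stretch. The blind forecast that C9-C5 would change before C3-C7 along the path stays open: the calculation does not settle it. The forecast that the path would run in one stage holds: along the path the bonds change in one stage.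

The bonds to read again are C9-C5 and C3-C7: at 51% of the stretch of the path in which the bonds change the electronic energy at B3LYP-D3(BJ)/def2-SVP in the gas phase is 26.1 kcal/mol above the complex of the two partners, with C9-C5 at 2.17 Å (bond order 0.42), C3-C7 at 2.13 Å (0.44). At 51% of that stretch the path is not yet at its end: the energy there lies 41.0 kcal/mol above the minimum at the product end of the path. The calculation gives a reaction energy of -14.9 kcal/mol in electronic energy between the minima at the two ends of the path at B3LYP-D3(BJ)/def2-SVP in the gas phase.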